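Between `COC[N:6]=[N+:9]=[N-:5]` and `COC[C:8](C)=[CH2:3]` I have to make two bonds, each from a nitrogen to a carbon. N5 needs a partner. N6 needs a partner. The candidates are C3 and C8. Now I check what gives way. No bond is lost outright. C3-C8 drops to a single bond. N6-N9 drops to a single bond. N9 stays between N5 and N6, and the drawn product is a ring of five atoms: N6, N9, N5 and the two carbons.

I sort the atoms. N6 carries the methoxymethyl group. N5 is the terminal nitrogen. C8 carries a methyl group and a methoxymethyl group. C3 is a methylene end. So there is a fork, and it lies in which nitrogen takes which carbon.

One way is the substituted carbon at terminal nitrogen path, drawn as `COC[N:6]=[N+:9]=[N-:5].COC[C:8](C)=[CH2:3]>>COC[N:6]1[N:9]=[N:5][C@@:8](C)(COC)[CH2:3]1`. There N6-C3 forms and N5-C8 forms, and I arrive at `COCN1C[C@](C)(COC)N=N1`. The other way is the substituted carbon at substituted nitrogen path, drawn as `COC[N:6]=[N+:9]=[N-:5].COC[C:8](C)=[CH2:3]>>COC[N:6]1[N:9]=[N:5][CH2:3][C@@:8]1(C)COC`. There N6-C8 forms and N5-C3 forms, and I arrive at `COC[N:6]1[N:9]=[N:5][CH2:3][C@@:8]1(C)COC`. The two rings differ in where C8 sits: next to N5 in one, next to N6 in the other.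

What is open? How long are the forming bonds at each transition state? How far have they come? How high is each barrier? Can I name one path from those barriers?

One term needs fixing now: by bond order is meant the Wiberg bond order in the IAO basis, at B3LYP-D3(BJ)/def2-SVP.

I follow the substituted carbon at terminal nitrogen path up to its transition state. I measure the two forming bonds there. N6-C3 at the transition state of the substituted carbon at terminal nitrogen path, 2.15 Å, and N5-C8, 2.16 Å, are about the same. How far have they come? On average the two forming bonds stand at 34% of their change in bond order at the transition state of the substituted carbon at terminal nitrogen path.

Now the substituted carbon at substituted nitrogen path, with the two questions again. N5-C3 at the transition state of the substituted carbon at substituted nitrogen path, 2.10 Å, is shorter than N6-C8, 2.18 Å. On average the two forming bonds stand at 35% of their change in bond order at the transition state of the substituted carbon at substituted nitrogen path.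

Both paths leave from the same two molecules, and I can now put both transition states on one scale. The convention comes next: the setting, unless another is named: electronic energy, ωB97M-V/def2-TZVP//B3LYP-D3(BJ)/def2-SVP, the gas phase, with a barrier measured from the separated molecules. I read off the heights. The barrier in electronic energy above the separated molecules at ωB97M-V/def2-TZVP//B3LYP-D3(BJ)/def2-SVP in the gas phase on the substituted carbon at substituted nitrogen path, 20.6 kcal/mol, and that on the substituted carbon at terminal nitrogen path, 20.9 kcal/mol, are about the same.

Can I separate them? The barrier in electronic energy above the separated molecules at ωB97M-V/def2-TZVP//B3LYP-D3(BJ)/def2-SVP in the gas phase of the substituted carbon at terminal nitrogen path and that of the substituted carbon at substituted nitrogen path lie 0.3 kcal/mol apart, which counts as about the same. I write that down plainly: the substituted carbon at substituted nitrogen path and the substituted carbon at terminal nitrogen path lie too close to name a winner.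

What about the two rings as products? The reaction energy in electronic energy between the separate, relaxed molecules of the two sides at ωB97M-V/def2-TZVP//B3LYP-D3(BJ)/def2-SVP in the gas phase on the substituted carbon at substituted nitrogen path, -33.9 kcal/mol, and that on the substituted carbon at terminal nitrogen path, -34.4 kcal/mol, are about the same.

Now I set the transition states side by side. Where do they stand along their paths? The transition state is early in both paths. How evenly do the two forming bonds move? The synchronicity at the transition state of the substituted carbon at terminal nitrogen path, 0.98, is larger than that at the transition state of the substituted carbon at substituted nitrogen path, 0.88.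

I close with the pair of barriers from the geometry's own method: the barrier in electronic energy above the separated molecules at B3LYP-D3(BJ)/def2-SVP in the gas phase on the substituted carbon at substituted nitrogen path, 14.0 kcal/mol, and that on the substituted carbon at terminal nitrogen path, 14.4 kcal/mol, are about the same.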